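What does swapping the bromo group on the diene for a trimethylsilyl group do to the barrier of this ring closure?

A good place to start is the drawing, so take it slowly: `Br[C:9]([CH:1]=[CH2:5])=[CH2:3].FC(F)[CH:4]=[O:8]>>FC(F)[C@@H:4]1[CH2:3][C:9](Br)=[CH:1][CH2:5][O:8]1`. The bromine sits on C9, and C9 takes up no new bond. C9 is joined to C3 on one side and to C1 on the other. C3 and C5 are the two ends of the diene, and each of them takes up a new bond. On the aldehyde, the difluoromethyl group sits on C4, the carbonyl carbon. In the other member, `[CH2:5]=[CH:1][C:9](=[CH2:3])[Si](C)(C)C` takes the place of `[CH2:5]=[CH:1][C:9](=[CH2:3])Br`, with a trimethylsilyl group on C9 and nothing else altered. The change therefore stands next to a reacting atom, C3, and on no atom that gains a new bond.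

Now read the bonds. C3-C4 forms and C5-O8 forms, closing a six-membered ring. C9-C1 rises to a double bond, while C3-C9, C1-C5 and C4-O8 each drop to a single bond.

What might one guess from this alone? The forecaster reasoned that the two fluorines made C4 strongly electrophilic. It expected the barrier to depend on how nucleophilic C3 was and on how well the diene could carry positive charge. The forecaster reasoned that the trimethylsilyl group would push electron density into the diene. The bromo group was thought to pull density away from C3. The forecaster expected the trimethylsilyl member to have the lower barrier. It thought the inner position of the group would damp the effect.

One convention comes first: unless the sentence names something else, read every energy as electronic energy at ωB97M-V/def2-TZVP on geometries from B3LYP-D3(BJ)/def2-SVP in the gas phase and every barrier as measured from the separated molecules. The blind forecast that the trimethylsilyl member would have the lower barrier holds: the barrier in electronic energy above the separated molecules at ωB97M-V/def2-TZVP//B3LYP-D3(BJ)/def2-SVP in the gas phase for the trimethylsilyl member, 17.1 kcal/mol, is lower than that for the bromo member, 19.0 kcal/mol. On the size of the gap, the blind forecast of 2.0 kcal/mol for the gap by which the trimethylsilyl member would lie below the other, both barriers taken in electronic energy above the separated molecules at ωB97M-V/def2-TZVP//B3LYP-D3(BJ)/def2-SVP in the gas phase, came out 0.1 kcal/mol too large, which counts as a hit. In the calculation, the barrier in electronic energy above the separated molecules at ωB97M-V/def2-TZVP//B3LYP-D3(BJ)/def2-SVP in the gas phase of the trimethylsilyl member lies 1.9 kcal/mol below that of the bromo member.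

Now turn to each transition state. In both members the reacting atoms form a ring of six atoms, in an endo arrangement. The group stands next to C3. The bond to ask about next is C3-C4, and then C5-O8. A word on the numbers that describe them: the bond orders are of Wiberg's kind, in the IAO basis, at B3LYP-D3(BJ)/def2-SVP. Setting the two members side by side, the two members are about the same in the C3-C4 distance, the C5-O8 distance, the share of its change in bond order that C3-C4 has made and the share of its change in bond order that C5-O8 has made, all at the transition state. Taking the members one at a time, at the transition state of the bromo member, C5-O8 is less advanced than C3-C4, and at the transition state of the trimethylsilyl member, C3-C4 is further along than C5-O8. As for the point along the path, the transition state is early in both members.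

And where does each member end up? The reaction energy in electronic energy between the separate, relaxed molecules of the two sides at ωB97M-V/def2-TZVP//B3LYP-D3(BJ)/def2-SVP in the gas phase for the bromo member, -34.7 kcal/mol, and that for the trimethylsilyl member, -34.5 kcal/mol, are about the same. For a last look at the two barriers, the barrier in electronic energy above the separated molecules at B3LYP-D3(BJ)/def2-SVP in the gas phase for the bromo member, 12.9 kcal/mol, is higher than that for the trimethylsilyl member, 9.9 kcal/mol.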